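`FC(F)(F)[C:1]([CH:6]=[CH2:5])=[O:4].CCO[CH:8]=[CH2:2]>>CCO[C@H:8]1[CH2:5][CH:6]=[C:1](C(F)(F)F)[O:4][CH2:2]1`

`[CH2:5]=[CH:6][CH:1]=[O:4].CCO[CH:8]=[CH2:2]>>CCO[C@H:8]1[CH2:5][CH:6]=[CH:1][O:4][CH2:2]1`

The pair shown is made of two reactions of a single class: from left to right as drawn, a hetero-Diels-Alder reaction of a heterodiene with an alkene each time.

One swap separates the two: the trifluoroacetyl member carries a trifluoromethyl group on C1 where the formyl member carries a hydrogen. The labels run the same in both, and one account covers them. Left-hand side, each time: two molecules. One is the heterodiene, with C5 double-bonded to C6, C6 singly bonded to C1, and C1 double-bonded to O4. The other is the alkene, with C8 double-bonded to C2 and an ethoxy group on C8. Right-hand side, each time: one molecule, a six-membered ring of C8, C5, C6, C1, O4 and C2. Two bonds are new there: C5-C8 and O4-C2. Three double bonds are gone: C5-C6 drops to a single bond, C1-O4 drops to a single bond, and C8-C2 drops to a single bond. C6-C1 rises to a double bond. Now the swapped group. Taken whole, the group on C6 on the left is trifluoroacetyl or formyl, and C1 and O4 belong to it. The trifluoromethyl group or the hydrogen stands directly on C1, an atom whose bonds change, on both sides. On the right, C1 is a ring carbon, double-bonded to C6 and singly bonded to O4.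

Neither the kind of energy nor the level changes: each number is an electronic reaction energy at B3LYP-D3(BJ)/def2-SVP; for both members the reaction energy is taken between the separate, relaxed molecules of the two sides, right-hand side less left-hand side; two reaction energies within 1.0 kcal/mol of each other are too close to call; otherwise the more negative one is named as the lower; in the solvent model no structure is relaxed again: reactants and products stand as optimised in the gas phase.

The trifluoroacetyl member has a reaction energy of -30.3 kcal/mol in the gas phase, the formyl member one of -26.9 kcal/mol; the trifluoroacetyl member's reaction energy is the lower of the two, by 3.4 kcal/mol.

The trifluoroacetyl member's reaction energy in a conductor-like polarizable continuum model of acetonitrile amounts to -28.4 kcal/mol, the formyl member's to -23.7 kcal/mol; the trifluoroacetyl member's reaction energy is the lower of the two, by 4.7 kcal/mol.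

The difference, the formyl member's reaction energy less the trifluoroacetyl member's, is what a formal exchange would cost or give: the formyl member's reaction forwards together with the trifluoroacetyl member's backwards.

Between the gas phase and the conductor-like model of acetonitrile the shifts in reaction energy are +1.9 kcal/mol for the trifluoroacetyl member, +3.2 kcal/mol for the formyl member; the difference reads +3.4 kcal/mol in the gas phase and +4.7 kcal/mol in the conductor-like model of acetonitrile and so changes by 1.3 kcal/mol.

From 141 reactions of this class 112 pairs were formed and counted: 0.6 kcal/mol is the median size of a difference's change, 2.4 kcal/mol that of a reaction energy's shift; in eight pairs out of ten the change is 1.3 kcal/mol or less; 76 pairs can be ranked in the gas phase, and in the conductor-like model of acetonitrile the ranking is unchanged in 73, reversed in none and lost, as too close, in 3; this pair was itself counted.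

Looking ahead to the next pair of this class, take the difference in the conductor-like model of acetonitrile to be its value in the gas phase: within 1.3 kcal/mol of that value eight times out of ten; of the 76 ranked pairs the ranking survives in 73; the 0.6 kcal/mol of a difference compares with 2.4 kcal/mol for a reaction energy on its own: at least double; what is measured is the change of medium, not the error of the continuum model.

This pair: a change of 1.3 kcal/mol in the difference, within the 1.3 kcal/mol that covers eight pairs in ten; the trifluoroacetyl member stays the lower member, in the gas phase and in the conductor-like model of acetonitrile.

How often such an estimate holds was counted on some computed cases of the class; for further cases it may hold less often.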